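`C[C:9](O)=[O:4].N[CH:1](N)O`

In which ring of atoms do the bonds of this step change, and what does each reacting atom bear once the step is over?

That ring exists at the saddle point and has four atoms: C1, H1, O4 and C9. The reaction as drawn is `C[C:9](O)=[O:4].N[CH:1](N)O>>C[C:9](O)([OH:4])[C:1](N)(N)O`. In this step a carbon-carbon bond forms, a hydrogen-oxygen bond forms, a carbon-hydrogen bond breaks and a carbon-oxygen double bond becomes a single bond; the steps of its class, steps that start from two molecules, taken from a public data set and computed anew, all share this pattern of bonds between the same elements. Membership goes by the changing bonds and by which of them share an atom, not by what else the molecules bear; the largest member has 10 non-hydrogen atoms.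

The first molecule is acetic acid, `C[C:9](=[O:4])O`. Its carboxyl carbon is C9, which bears a methyl group and a hydroxyl group and is doubly bonded to O4. The second molecule, `N[CH:1](N)O`, has one carbon, C1, and that carbon bears two amino groups, a hydroxyl group and the hydrogen H1. Both molecules are neutral as drawn. At C1 the reacting hydrogen shares its carbon with two nitrogens and one oxygen, while C9 has three neighbours, all of them drawn in the acid.

The C1-H1 bond breaks and the H1-O4 bond forms. The C1-C9 bond forms between the two carbons, and C9-O4 drops to a single bond. In the product, `C[C:9](O)([OH:4])[C:1](N)(N)O`, the new carbon-carbon link joins the two halves: C9 now bears the methyl group, two hydroxyl groups and C1, and O4 now bears the former H1, while C1 bears C9 where H1 stood.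

In this class two molecules meet at the saddle point; level, geometries and harmonic frequencies: B3LYP-D3(BJ)/def2-SVP, gas phase; both barriers count from the separated molecules. To the electronic barrier is added the change in zero-point energy, the energy that a molecule's vibrations keep even at absolute zero. This step has an electronic barrier of 73.9 kcal/mol; with zero-point energy it stands at 70.8 kcal/mol: a correction of -3.1 kcal/mol. Over 86 counted steps of the class: a median correction of -2.0 kcal/mol, -2.9 kcal/mol to -1.0 kcal/mol for four in five; this step's correction lies under that range. A margin of 1.0 kcal/mol around the electronic barrier less 2.0 kcal/mol took in at least four in five of these steps: keep it for a further step. What the median correction gives here, 71.9 kcal/mol, misses the computed 70.8 kcal/mol by 1.1 kcal/mol: outside the margin.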